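Let us begin with what the forecaster had in front of it: the structures, the list of bonds that change, the level of theory and the medium. It had no number from the calculation, neither an energy nor a distance. We write the step across the board: `C[C@@H:8]1[CH:6]=[C:4](Oc2ccccc2)[CH2:2][N:1]=[N:3]1>>C/[CH:8]=[CH:6]/[C:4](Oc1ccccc1)=[CH2:2].[N:1]#[N:3]`. As drawn, from left to right, this step is a retro-Diels-Alder loss of dinitrogen from a 3,6-dihydropyridazine to a diene.

Let us read the drawing. The ring has six atoms: C8, C6, C4, C2, N1 and N3. N1 and N3 share a double bond, and C6 and C4 share another on the opposite side of the ring. C8 carries a methyl group, C4 carries a phenoxy group, and C2 is a methylene carbon. C8-N3 and C2-N1 break, and the two nitrogens leave as dinitrogen. N1-N3 rises to a triple bond, C8-C6 and C4-C2 rise to double bonds, C6-C4 drops to a single bond, and the four carbons end up as a diene with the methyl group at one end.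

What would somebody with only this drawing say? The forecaster reasoned that dinitrogen would be an exceptionally stable fragment to release. It concluded that the step should be strongly exothermic. It expected a barrier well below that of a ring shedding only carbon fragments. The forecaster argued that a strongly exothermic step should have an early transition state. It pictured both breaking bonds stretched yet still uncleaved. The forecaster reasoned that the methyl group on C8 would stabilise the character developing at that carbon better than anything at the unsubstituted C2. It expected C8-N3 to have stretched further than C2-N1 at the transition state.

Now we turn to the calculation. Unless something else is named, an energy here is an electronic energy at ωB97M-V/def2-TZVP on geometries from B3LYP-D3(BJ)/def2-SVP in the gas phase, and a barrier is counted from the minimum at the reactant end of the path. The overall balance of the step comes first, with a reaction energy in electronic energy between the minima at the two ends of the path at ωB97M-V/def2-TZVP//B3LYP-D3(BJ)/def2-SVP in the gas phase that comes to -38.2 kcal/mol. The climb to the saddle point then comes out as an 11.9 kcal/mol barrier in electronic energy above the minimum at the reactant end of the path at ωB97M-V/def2-TZVP//B3LYP-D3(BJ)/def2-SVP in the gas phase. The blind forecast of 25.0 kcal/mol for the barrier in electronic energy above the minimum at the reactant end of the path at ωB97M-V/def2-TZVP//B3LYP-D3(BJ)/def2-SVP in the gas phase was 13.1 kcal/mol too high.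

Next we go to the methyl-bearing carbon, where the optimised structures have C8-N3 at 1.52 Å at the reactant end of the path and C8-N3 at 1.83 Å at the transition state. The forecast of 2.20 Å for C8-N3 was 0.37 Å too long. Across the ring, at the methylene carbon, the corresponding figures are C2-N1 at 1.51 Å at the reactant end of the path and C2-N1 at 1.82 Å at the transition state. The forecast of 2.05 Å for C2-N1 was 0.23 Å too long.

We turn from distances to the electrons between the atoms. The bond orders are of Wiberg's kind, in the IAO basis and the charges are IAO charges, at B3LYP-D3(BJ)/def2-SVP. The breaking pair shows a bond order of 0.57 for C8-N3 at the transition state and a bond order of 0.60 for C2-N1. The two outer carbon-carbon bonds of the diene carry a bond order of 1.26 for C8-C6 and a bond order of 1.24 for C4-C2. The central one carries a bond order of 1.52 for C6-C4, and the nitrogen pair carries a bond order of 2.34 for N1-N3. On the carbon ends, the path starts with a charge of -0.03 e on C8 at the reactant end of the path and reaches a charge of -0.05 e on C8 at the transition state. At the other end it starts with a charge of -0.21 e on C2 at the reactant end of the path and reaches a charge of -0.25 e on C2 at the transition state.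

How far have the breaking bonds come? C8-N3 has covered 38% of the way to its product bond order, and C2-N1 has covered 36% of the way to its product bond order. The two breaking bonds have made 37% of their change in bond order on average. C8-N3 and C2-N1 are about equally far along at the transition state. Along the path C8-N3 and C2-N1 change together, and along the path the bonds change in one stage. The blind forecast that the transition state would be early holds: this is an early transition state.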